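`C/[N:8]=[N+:6](\C)[N-:7]C.C[CH:3]=[CH2:4]`

How much does the barrier of this step differ from one level of theory to the next?

Let us begin with the ring of atoms in which the bonds change: at the saddle point five reacting atoms, N8, N6, N7, C3 and C4, form a ring, and its shape is exo. Here is where those atoms come from: `C/[N:8]=[N+:6](\C)[N-:7]C.C[CH:3]=[CH2:4]>>C[N:8]1[N:6](C)[N:7](C)[C@H:3](C)[CH2:4]1`. The step drawn here, read from left to right, is a 1,3-dipolar cycloaddition of an azimine to an alkene.

Read the left side slowly. In `C/[N:8]=[N+:6](\C)[N-:7]C` the three nitrogens stand in a chain, each with a methyl group: N6 in the middle carries the plus charge, N7 carries the minus charge, and N8 is doubly bonded to N6. In `[CH2:4]=[CH:3]C` C3 bears the methyl group and C4 is the methylene end. Now compare the right side, `C[C@@H:3]1[CH2:4][N:8](C)[N:6](C)[N:7]1C`, and the changes can be named. N8-C4 forms as a new bond, and N7-C3 forms as a new bond. N8-N6 drops to a single bond, and C4-C3 drops to a single bond.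

The saddle point and the minima on both sides were optimised at B3LYP-D3(BJ)/def2-SVP in gas phase, and every other level is a single point on those geometries. Two questions are open. How high is the barrier at the level of the geometry, and what number does each other level give?

Energies are given in electronic energy at B3LYP-D3(BJ)/def2-SVP in the gas phase, unless something else is named, and a barrier is counted from the separated molecules. For this step the calculation finds a barrier in electronic energy above the separated molecules at B3LYP-D3(BJ)/def2-SVP in the gas phase that comes to 16.5 kcal/mol. Beside that barrier stands a reaction energy in electronic energy between the separate, relaxed molecules of the two sides at B3LYP-D3(BJ)/def2-SVP in the gas phase that comes to -28.8 kcal/mol.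

Now the other levels, one name after another. The first single point leaves the dispersion term off and yields a barrier in electronic energy above the separated molecules at B3LYP/def2-SVP//B3LYP-D3(BJ)/def2-SVP in the gas phase that comes to 25.4 kcal/mol. Beside that barrier stands a reaction energy in electronic energy between the separate, relaxed molecules of the two sides at B3LYP/def2-SVP//B3LYP-D3(BJ)/def2-SVP in the gas phase that comes to -21.1 kcal/mol. What does the dispersion term do to the number? At B3LYP-D3(BJ)/def2-SVP, in electronic energy, the D3(BJ) dispersion term lowers the barrier, counted from the separated molecules, by 8.9 kcal/mol.

Keep the dispersion term and turn to the basis set. The next single point shows a barrier in electronic energy above the separated molecules at B3LYP-D3(BJ)/def2-TZVP//B3LYP-D3(BJ)/def2-SVP in the gas phase that comes to 20.9 kcal/mol. The two sides of the reaction are separated by a reaction energy in electronic energy between the separate, relaxed molecules of the two sides at B3LYP-D3(BJ)/def2-TZVP//B3LYP-D3(BJ)/def2-SVP in the gas phase that comes to -21.4 kcal/mol. Going from B3LYP-D3(BJ)/def2-SVP to B3LYP-D3(BJ)/def2-TZVP//B3LYP-D3(BJ)/def2-SVP, in electronic energy in the gas phase, raises the barrier, counted from the separated molecules, by 4.3 kcal/mol.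

One level is left. What does it make of this saddle point? Its single point yields a barrier in electronic energy above the separated molecules at M06-2X/6-31G(d)//B3LYP-D3(BJ)/def2-SVP in the gas phase that comes to 16.1 kcal/mol. The two sides of the reaction are separated by a reaction energy in electronic energy between the separate, relaxed molecules of the two sides at M06-2X/6-31G(d)//B3LYP-D3(BJ)/def2-SVP in the gas phase that comes to -38.1 kcal/mol. Going from B3LYP-D3(BJ)/def2-SVP to M06-2X/6-31G(d)//B3LYP-D3(BJ)/def2-SVP, in electronic energy in the gas phase, moves the barrier, counted from the separated molecules, by 0.5 kcal/mol, which counts as about the same.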